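`CO[C:6](C)(C)[C:1]#[N:4]`

Which bonds have to be made and broken here, C6-N4 and C6-C1? Take the reaction as drawn: `CO[C:6](C)(C)[C:1]#[N:4]>>CO[C:6](C)(C)[N+:4]#[C-:1]`. A class here gathers steps in which the same bonds change; in this step a carbon-nitrogen bond forms and a carbon-carbon bond breaks; its fellow members are steps that start from one molecule, from two public data sets, recomputed here. The class takes in which changing bonds share an atom and leaves out all else in a structure; in size the members go up to 10 non-hydrogen atoms.

What is the reactant? You are looking at a small nitrile, a single molecule. Its cyano group has C1 joined to N4 by a triple bond, and C1 is joined to C6 by a single bond. And what does C6 carry? Count four neighbours: C1, the oxygen of a methoxy group, and two methyl groups. You will find no hydrogen on C6. In this drawing N4 has one neighbour, C1, while C1 has two, N4 and C6. What has to happen, then? C6-C1 breaks and C6-N4 forms, and C6 is the atom that both changing bonds share. Which end of the cyano unit carries C6 in the product? The nitrogen end: you now have an isocyanide. N4 bears C6 and a formal positive charge, and C1 is a terminal carbon with N4 as its one neighbour and a formal negative charge.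

Counted from the minimum at the reactant end of the path: electronic energies, gas phase, geometries from B3LYP-D3(BJ)/def2-SVP throughout. Between B3LYP/def2-SVP and B3LYP-D3(BJ)/def2-SVP this step's barrier moves by -1.2 kcal/mol: from 52.6 kcal/mol to 51.4 kcal/mol. Among the 297 steps of its class computed alike the median move is -0.3 kcal/mol; between -1.0 kcal/mol and +0.4 kcal/mol lie eight of ten: this step lies under the lower end of that span. A small median move, -0.3 kcal/mol: the allowance is what to mind; for a next step computed alike expect the barrier at B3LYP-D3(BJ)/def2-SVP within 0.7 kcal/mol of its barrier at B3LYP/def2-SVP plus the class's median: the sum lay that near in eight of ten or more of the steps counted. If nothing is added, this step's barrier at B3LYP/def2-SVP is 1.2 kcal/mol off the one at B3LYP-D3(BJ)/def2-SVP; with the median added the sum reads 52.3 kcal/mol and misses by 0.9 kcal/mol: outside the allowance. The 297 steps counted include this step.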